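Notes to self on this step. Reactant end: two separate molecules, the nitrile oxide `Cl[C:2]#[N+:9][O-:7]` and the imine `C[N:4]=[CH2:6]`. Drawn on the right is `C[N:4]1[C:2](Cl)=[N:9][O:7][CH2:6]1`. The step drawn here, read from left to right, is a 1,3-dipolar cycloaddition of a nitrile oxide to an imine.

Read the left side atom by atom. In the nitrile oxide, chlorine is on C2, C2 is triple-bonded to N9, and N9 is joined to O7; N9 carries the formal plus charge and O7 the formal minus charge. In the imine, N4 has a methyl group and is double-bonded to C6, a methylene end.

Now the right side. The molecule there is a ring of five atoms. Going round it from N4: C2, which keeps its chlorine, then N9, then O7, then C6, and back to N4. The formal charges on N9 and O7 are gone. The three atoms C2, N9 and O7 come from the nitrile oxide, and the two atoms N4 and C6 come from the imine.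

Two bonds form: C2-N4 and O7-C6. N4-C6 drops to a single bond, and C2-N9 is drawn triple on the left and double on the right.

One convention for everything below: energies are given in electronic energy at B3LYP-D3(BJ)/def2-SVP in the gas phase and a barrier is counted from the complex of the two partners, unless something else is named. For the bonds, the charges are IAO charges and the bond orders are of Wiberg's kind, in the IAO basis.

Where does the transition state lie? The transition state lies at 20% of the stretch of the path in which the bonds change. How far along is it by C2-N4 and O7-C6? Early or late is judged here by the bond orders: on average the two forming bonds have come 20% of their way at the transition state (early under 40%, late over 60%), which makes it early; the place on the way, in per cent of the stretch, is a second measure. How high is it? The calculation gives a barrier of 9.6 kcal/mol at B3LYP-D3(BJ)/def2-SVP in the gas phase, in electronic energy, above the complex of the two partners. Next to that stands a barrier of 11.7 kcal/mol at ωB97M-V/def2-TZVP//B3LYP-D3(BJ)/def2-SVP in the gas phase, in electronic energy, above the complex of the two partners.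

The atoms to watch now are C2 and N4, then O7 and C6. 25% of the way along the stretch of the path in which the bonds change, the electronic energy at B3LYP-D3(BJ)/def2-SVP in the gas phase lies 9.2 kcal/mol above the complex of the two partners; C2-N4 measures 2.00 Å (bond order 0.37), O7-C6 measures 2.49 Å (0.18).

Do C2-N4 and O7-C6 change together or one after the other? Along the path O7-C6 lags behind C2-N4. C2-N4 is half changed at 34% of the stretch of the path in which the bonds change, and O7-C6 is half changed at 65% of that stretch. The path runs in two stages through a single transition state, with no minimum between them.

Now look at C2-N4 and O7-C6 again. 99% of the way along the stretch of the path in which the bonds change, the electronic energy at B3LYP-D3(BJ)/def2-SVP in the gas phase lies 39.5 kcal/mol below the complex of the two partners; C2-N4 measures 1.41 Å (bond order 1.05), O7-C6 measures 1.45 Å (0.92). From the point at 99% of that stretch the energy has 4.6 kcal/mol yet to fall to the minimum at the product end of the path. The calculation puts the step at a reaction energy of -44.1 kcal/mol at B3LYP-D3(BJ)/def2-SVP in the gas phase, in electronic energy, between the minima at the two ends of the path.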